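Notes to self, ring contraction of the dimethyl imidazolone. Start at the reactant minimum, `C[C:7]1=[N:4][C:1](=O)[C:6](C)=N1`, every bond still as drawn. It is a five-membered ring: C7 carries a methyl group and is doubly bonded to N4; N4 is joined to the carbonyl carbon C1; C1 is joined to C6; C6 carries the other methyl group and is doubly bonded to the unlabelled nitrogen, which closes the ring back to C7.

The product is `C[C:7]1([N:4]=[C:1]=O)N=[C:6]1C`. Here C7, C6 and the unlabelled nitrogen make a three-membered ring, and C7 holds an isocyanate group built from N4, C1 and the old carbonyl oxygen. Reading one drawing against the other gives the bookkeeping. C7-C6 forms. C1-C6 breaks. C1-N4 rises to a double bond. C7-N4 drops to a single bond. The whole thing as one line: `C[C:7]1=[N:4][C:1](=O)[C:6](C)=N1>>C[C:7]1([N:4]=[C:1]=O)N=[C:6]1C`. The reacting atoms C7, N4, C1 and C6 form a ring of four atoms at the transition state.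

Questions to carry along the path. Where in the stretch of bond change does the transition state lie? How far has each of the two ring bonds come when the top is reached? How high is the top? Is there any stop on the way?

Conventions, once: bond orders are Wiberg bond orders in the IAO basis, and energies are given in electronic energy at B3LYP-D3(BJ)/def2-SVP in the gas phase, unless something else is named, and a barrier is counted from the minimum at the reactant end of the path.

On the last question, the path has a single stage.

Now walk it from the reactant end. The pair to watch is the distance across the ring from C7 to C6 against the bond holding the carbonyl carbon to C6. In the calculation, at 24% of the stretch of the path in which the bonds change the electronic energy at B3LYP-D3(BJ)/def2-SVP in the gas phase is 36.4 kcal/mol above the minimum at the reactant end of the path, with C7-C6 at 2.06 Å (bond order 0.06), C1-C6 at 1.85 Å (0.71).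

Next thing to find is the top. Along the computed path, the transition state comes at 71% of the stretch of the path in which the bonds change. Taking stock of the bonds there, judged by how far the bond changes have come, the transition state is late. For the two ring bonds, at the transition state, C7-C6 is less advanced than C1-C6. Their midpoints are worth writing down: C1-C6 is half changed at 56% of the stretch of the path in which the bonds change, and C7-C6 is half changed at 71% of that stretch.

How high is it? The path's own maximum amounts to a 69.2 kcal/mol barrier in electronic energy above the minimum at the reactant end of the path at B3LYP-D3(BJ)/def2-SVP in the gas phase. The single point on the same geometries comes out as a 69.8 kcal/mol barrier in electronic energy above the minimum at the reactant end of the path at ωB97M-V/def2-TZVP//B3LYP-D3(BJ)/def2-SVP in the gas phase.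

Past the top, look at the same two contacts again near the product end, where the three-membered ring and the isocyanate group are what the drawing shows: at 96% of the stretch of the path in which the bonds change the electronic energy at B3LYP-D3(BJ)/def2-SVP in the gas phase is 55.1 kcal/mol above the minimum at the reactant end of the path, with C7-C6 at 1.64 Å (bond order 0.85), C1-C6 at 2.38 Å (0.04).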